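In `COC(=O)C[N+:6](=[CH2:4])[O-:7].COC[C:3]#[N:2]>>COC[C:3]1=[N:2][CH2:4][N:6](CC(=O)OC)[O:7]1` the bonds to make are C4-N2 and O7-C3, and the multiple bonds to give up are C4-N6 and N2-C3. The step drawn here, read from left to right, is a 1,3-dipolar cycloaddition of a nitrone to a nitrile.

The nitrone is the molecule with the formal charges. Its nitrogen, N6, carries the positive charge and has three neighbours: the methylene carbon C4 through a double bond, O7 through a single bond, and a methylene group that leads on to a methyl ester. O7 carries the negative charge. C4 has two hydrogens and no other substituent.

The partner is the nitrile, a neutral molecule with a triple bond between C3 and N2. N2 is the end of the chain and bears nothing else, while C3 carries a methoxymethyl group.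

The drawing pairs the ends: the methylene carbon C4 joins the nitrile nitrogen N2, and the oxygen O7 joins the nitrile carbon C3. C4-N2 forms at one end and O7-C3 forms at the other, in the same step. C4-N6 drops to a single bond. N2-C3 is a triple bond in the nitrile and a double bond in the product. At the saddle point the reacting atoms form a ring of five atoms.

The product holds a five-membered ring of C3, N2, C4, N6 and O7, and it carries no formal charges. C3 now bears the ring oxygen as well as its methoxymethyl group, C4 stands between two nitrogens, and N6 keeps its ester side chain.

On geometries from B3LYP-D3(BJ)/def2-SVP throughout: electronic energies in the gas phase, with barriers from the separated molecules. +5.9 kcal/mol: by so much this step's barrier moves from B3LYP-D3(BJ)/def2-SVP, 3.3 kcal/mol, to B3LYP-D3(BJ)/def2-TZVP, 9.2 kcal/mol. The 36 steps of its class computed alike show +4.7 kcal/mol in the median for that change, eight of ten between +4.1 kcal/mol and +5.8 kcal/mol: this step lies over the upper end of that span. Add the class's median to a barrier at B3LYP-D3(BJ)/def2-SVP: in eight of ten or more of these steps the sum lay within 1.1 kcal/mol of the barrier at B3LYP-D3(BJ)/def2-TZVP; on a next step of the class allow for as much. For this step the sum is 8.0 kcal/mol and the barrier at B3LYP-D3(BJ)/def2-TZVP 9.2 kcal/mol: 1.2 kcal/mol apart, outside the allowance; taken as it is, the barrier at B3LYP-D3(BJ)/def2-SVP misses that at B3LYP-D3(BJ)/def2-TZVP by 5.9 kcal/mol; this step is one of the 36 steps counted.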